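`C[CH:9]=[N+:2]=[N-:8].CC(C)[C:1]#[CH:4]`

We put the ring on the board: at the saddle point of this step, the reacting atoms C9, N2, N8, C1 and C4 form a ring of five atoms. The reaction as drawn is `C[CH:9]=[N+:2]=[N-:8].CC(C)[C:1]#[CH:4]>>CC(C)[C:1]1=[CH:4][C@H:9](C)[N:2]=[N:8]1`. As drawn, from left to right, this step is a 1,3-dipolar cycloaddition of a diazo compound to an alkyne.

Let us read the drawing from the left. In `C[CH:9]=[N+:2]=[N-:8]`, C9 carries a methyl group and a hydrogen and is joined to N2, which bears the positive charge, while the terminal N8 bears the negative charge. In `[CH:4]#[C:1]C(C)C`, C4 is the terminal carbon of the triple bond and C1 carries the isopropyl group. On the right stands `CC(C)[C:1]1=[CH:4][C@H:9](C)[N:2]=[N:8]1`, where C1, C4, C9, N2 and N8 are closed into one ring. Two bonds form, C9-C4 and N8-C1. C9-N2 drops to a single bond. C4-C1 is drawn triple on the left and double on the right.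

The saddle point and the minima on both sides are optimised at B3LYP-D3(BJ)/def2-SVP, and every other level we use is a single point on those structures. So we have some questions for the board. How high is the barrier at the level of the geometry? What does each further level give for that barrier and for the reaction energy? By how much does each one shift the barrier?

The level is B3LYP-D3(BJ)/def2-SVP in the gas phase, the energies are given in electronic energy and a barrier is counted from the separated molecules, unless something else is named. For the saddle point, the calculation gives an 11.3 kcal/mol barrier at B3LYP-D3(BJ)/def2-SVP in the gas phase, in electronic energy, above the separated molecules. For the step as a whole, we write down a reaction energy of -57.1 kcal/mol at B3LYP-D3(BJ)/def2-SVP in the gas phase, in electronic energy, between the separate, relaxed molecules of the two sides.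

Now we keep the functional and change the basis set. The saddle point now stands at a 13.4 kcal/mol barrier at B3LYP-D3(BJ)/def2-TZVP//B3LYP-D3(BJ)/def2-SVP in the gas phase, in electronic energy, above the separated molecules. The two sides of the reaction are separated by a reaction energy of -52.0 kcal/mol at B3LYP-D3(BJ)/def2-TZVP//B3LYP-D3(BJ)/def2-SVP in the gas phase, in electronic energy, between the separate, relaxed molecules of the two sides. Set against B3LYP-D3(BJ)/def2-SVP, B3LYP-D3(BJ)/def2-TZVP//B3LYP-D3(BJ)/def2-SVP raises the barrier, counted from the separated molecules, by 2.1 kcal/mol; both barriers are in electronic energy in the gas phase.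

Next comes another functional, with two basis sets in turn. What stands on the board for the first of them? We note a 14.2 kcal/mol barrier at M06-2X/6-311+G(d,p)//B3LYP-D3(BJ)/def2-SVP in the gas phase, in electronic energy, above the separated molecules. Beside it goes a reaction energy of -57.3 kcal/mol at M06-2X/6-311+G(d,p)//B3LYP-D3(BJ)/def2-SVP in the gas phase, in electronic energy, between the separate, relaxed molecules of the two sides. Set against B3LYP-D3(BJ)/def2-SVP, M06-2X/6-311+G(d,p)//B3LYP-D3(BJ)/def2-SVP raises the barrier, counted from the separated molecules, by 2.9 kcal/mol; both barriers are in electronic energy in the gas phase.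

We leave this functional as it is and take the second basis set. On the same geometries we now have a 16.0 kcal/mol barrier at M06-2X/def2-TZVP//B3LYP-D3(BJ)/def2-SVP in the gas phase, in electronic energy, above the separated molecules. For the step from left to right, we have a reaction energy of -55.0 kcal/mol at M06-2X/def2-TZVP//B3LYP-D3(BJ)/def2-SVP in the gas phase, in electronic energy, between the separate, relaxed molecules of the two sides. Set against B3LYP-D3(BJ)/def2-SVP, M06-2X/def2-TZVP//B3LYP-D3(BJ)/def2-SVP raises the barrier, counted from the separated molecules, by 4.7 kcal/mol; both barriers are in electronic energy in the gas phase.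

One level remains on our list, again on the same geometries. What does it give? The saddle point comes out with a 15.1 kcal/mol barrier at ωB97X-D/6-311+G(d,p)//B3LYP-D3(BJ)/def2-SVP in the gas phase, in electronic energy, above the separated molecules. The last entry for the step is a reaction energy of -60.0 kcal/mol at ωB97X-D/6-311+G(d,p)//B3LYP-D3(BJ)/def2-SVP in the gas phase, in electronic energy, between the separate, relaxed molecules of the two sides. Set against B3LYP-D3(BJ)/def2-SVP, ωB97X-D/6-311+G(d,p)//B3LYP-D3(BJ)/def2-SVP raises the barrier, counted from the separated molecules, by 3.8 kcal/mol; both barriers are in electronic energy in the gas phase.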